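In `CC(=O)OCC/[C:6]([CH2:7]COC(C)=O)=[O+:4]/[O-:8]>>CC(=O)OCC/[C:6](=[CH:7]/COC(C)=O)[O:4][OH:8]`, the bonds to account for are H7-O8, which forms, and H7-C7, which breaks. The step drawn here, read from left to right, is a 1,4-shift of a hydrogen from the syn alkyl group of a carbonyl oxide to its end oxygen. H7 starts on C7, a carbon that also bears one of the two ester-carrying chains, and it ends on O8. C7 is bonded to C6, and C6 is doubly bonded to O4 in the reactant, with a positive formal charge on O4 and a negative one on O8. Reading across the arrow, C7-C6 rises to a double bond and C6-O4 drops to a single bond, and both formal charges are gone. Both ester groups are drawn alike on the two sides.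

The saddle point and the minima on both sides were optimised at B3LYP-D3(BJ)/def2-SVP, and every other level here is a single point on those structures. How high is the barrier at the level of the geometry, and what is the reaction energy there? What do the other levels give for the same saddle point, and how far does each barrier stand from the reference?

The setting, unless another is named: electronic energy, B3LYP-D3(BJ)/def2-SVP, the gas phase, with a barrier measured from the reactant at its lowest located minimum. At the level of the geometry, the calculation arrives at a barrier that comes to 17.3 kcal/mol above the reactant at its lowest located minimum, in electronic energy at B3LYP-D3(BJ)/def2-SVP in the gas phase. The overall step carries a reaction energy that comes to -19.9 kcal/mol between the reactant and the product, each at its lowest located minimum, in electronic energy at B3LYP-D3(BJ)/def2-SVP in the gas phase.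

Three further levels remain, and their names sort them: two share a basis set, and the third shares its basis set with the reference. The first of the pair, B3LYP/6-31G(d), yields a barrier that comes to 19.4 kcal/mol above the reactant at its lowest located minimum, in electronic energy at B3LYP/6-31G(d)//B3LYP-D3(BJ)/def2-SVP in the gas phase. With B3LYP-D3(BJ)/def2-SVP as the reference, B3LYP/6-31G(d)//B3LYP-D3(BJ)/def2-SVP gives a barrier, counted from the reactant at its lowest located minimum, that is 2.1 kcal/mol higher, in electronic energy in the gas phase. For the overall step, the calculation returns a reaction energy that comes to -15.0 kcal/mol between the reactant and the product, each at its lowest located minimum, in electronic energy at B3LYP/6-31G(d)//B3LYP-D3(BJ)/def2-SVP in the gas phase.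

The second of the pair, M06-2X/6-31G(d), keeps that basis set under another functional and yields a barrier that comes to 19.1 kcal/mol above the reactant at its lowest located minimum, in electronic energy at M06-2X/6-31G(d)//B3LYP-D3(BJ)/def2-SVP in the gas phase. With B3LYP-D3(BJ)/def2-SVP as the reference, M06-2X/6-31G(d)//B3LYP-D3(BJ)/def2-SVP gives a barrier, counted from the reactant at its lowest located minimum, that is 1.8 kcal/mol higher, in electronic energy in the gas phase. The overall step now carries a reaction energy that comes to -22.1 kcal/mol between the reactant and the product, each at its lowest located minimum, in electronic energy at M06-2X/6-31G(d)//B3LYP-D3(BJ)/def2-SVP in the gas phase.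

That leaves ωB97X-D/def2-SVP, which returns to the basis set of the reference and yields a barrier that comes to 17.5 kcal/mol above the reactant at its lowest located minimum, in electronic energy at ωB97X-D/def2-SVP//B3LYP-D3(BJ)/def2-SVP in the gas phase. The overall step here carries a reaction energy that comes to -20.3 kcal/mol between the reactant and the product, each at its lowest located minimum, in electronic energy at ωB97X-D/def2-SVP//B3LYP-D3(BJ)/def2-SVP in the gas phase. With B3LYP-D3(BJ)/def2-SVP as the reference, ωB97X-D/def2-SVP//B3LYP-D3(BJ)/def2-SVP moves the barrier, counted from the reactant at its lowest located minimum, by no more than 0.2 kcal/mol, in electronic energy in the gas phase: the two values count as about the same.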